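Read as drawn, `CC(=O)[CH:6]=[N+:5]=[N-:8].C/[N:1]=[CH:2]/CCC#N>>CC(=O)[C@@H:6]1[N:5]=[N:8][N:1](C)[C@@H:2]1CCC#N` places an acetyl group directly on the reacting carbon C6, beside a single hydrogen, and a methyl group on the reacting nitrogen N1, while the reacting carbon C2 bears a hydrogen and a chain of two methylene units that ends in a cyano group.

The step drawn here, read from left to right, is a 1,3-dipolar cycloaddition of a diazo compound to an imine.

The diazo compound `CC(=O)[CH:6]=[N+:5]=[N-:8]` is a chain of three atoms, C6, N5 and N8, in which the carbon end carries the acetyl group. The chain is drawn with two double bonds, a formal positive charge on the inner nitrogen N5 and a formal negative charge on the terminal nitrogen N8. The imine `C/[N:1]=[CH:2]/CCC#N` has its carbon-nitrogen double bond between N1 and C2, with the methyl group and the cyano-bearing chain drawn on opposite sides of that bond.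

The two ends of the diazo chain are joined to the two atoms of the imine double bond: carbon to carbon and nitrogen to nitrogen. Two bonds form, C6-C2 and N8-N1, and no bond breaks as drawn. C6-N5 drops to a single bond, and C2-N1 drops to a single bond. N5-N8 is drawn as a double bond on both sides of the arrow. The carbonyl of the acetyl group and the cyano group appear in the same form on both sides.

New in `CC(=O)[C@@H:6]1[N:5]=[N:8][N:1](C)[C@@H:2]1CCC#N` is a ring of five atoms that holds no formal charge. In it, C6 bears the acetyl group and a hydrogen, C2 bears the cyano-bearing chain and a hydrogen, N1 bears the methyl group, and N5 and N8 bear no substituent. C6 and C2 are both drawn as stereocentres.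

B3LYP-D3(BJ)/def2-SVP for energies, geometries and harmonic frequencies alike, ideal gases at 298.15 K and 1 atm each; in this class two molecules meet at the saddle point, and barriers count from the separated molecules.

From electronic to Gibbs free energy a barrier adds three changes: zero-point energy, thermal enthalpy, and entropy times minus the temperature.

This reaction's barrier: 21.3 kcal/mol in electronic energy, 36.1 kcal/mol in free energy; the correction is +14.8 kcal/mol.

The entropy term alone comes to +14.0 kcal/mol: at the saddle point two molecules move as one unit, and free motion has turned into vibration.

54 reactions counted for the class: a median correction of +14.7 kcal/mol, four in five between +13.8 kcal/mol and +15.8 kcal/mol; here it lies inside that range.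

What to try on a further reaction of the class: add 14.7 kcal/mol, allow a margin of 1.1 kcal/mol; at least four cases in five stayed inside that.

This reaction's own sum, 36.0 kcal/mol, misses the computed 36.1 kcal/mol by 0.1 kcal/mol: inside the margin.

How often such an estimate holds was counted on some computed cases of the class; for further cases it may hold less often.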